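`CC(C)[C:7](/[CH:5]=[C:8](/C)[O:4][SiH:9](C)C)=[O:1]`

The bond O1-Si9 has to be made and the bond O4-Si9 has to be broken in `CC(C)[C:7](/[CH:5]=[C:8](/C)[O:4][SiH:9](C)C)=[O:1]>>CC(C)/[C:7](=[CH:5]/[C:8](C)=[O:4])[O:1][SiH:9](C)C`: which further bonds change in the same step, and how high is its barrier? As drawn, from left to right, this step is a 1,5-shift of a silyl group between the two oxygens of a silyl enol ether of a 1,3-dicarbonyl compound. In the reactant, O4 is a singly bonded oxygen between C8 and Si9, while O1 is a carbonyl oxygen, double-bonded to C7 and attached to nothing else. The silicon atom Si9 bears one hydrogen and two methyl groups, and it keeps all three on both sides of the arrow. C7 carries the isopropyl group as well as O1, and a single bond joins it to C5. C5 carries one hydrogen and is double-bonded to C8, and C8 carries a methyl group as well as O4. The five atoms O1, C7, C5, C8 and O4 form an open chain, with the silyl group on O4 at one end and the bare carbonyl oxygen O1 at the other. Four bonds along this chain change their order as drawn. O1-C7 drops to a single bond, and C7-C5 rises to a double bond. C5-C8 drops to a single bond, and C8-O4 rises to a double bond. New in the product are the silyl ether oxygen O1 on the carbon bearing the isopropyl group and the carbonyl group on the carbon bearing the methyl group. Counted from the reactant at its lowest located minimum: electronic energies, gas phase, geometries from B3LYP-D3(BJ)/def2-SVP throughout. This step's barrier reads 6.2 kcal/mol at B3LYP-D3(BJ)/def2-SVP and 7.0 kcal/mol at B3LYP-D3(BJ)/def2-TZVP, a move by +0.8 kcal/mol. The class's own record, 96 steps computed alike: a median move of +0.7 kcal/mol, eight of ten from +0.2 kcal/mol to +1.4 kcal/mol: this step lies inside that span. What to allow for on a next step of this class computed alike: 0.7 kcal/mol around the barrier at B3LYP-D3(BJ)/def2-SVP with the class's median added, as in eight of ten or more of these steps. On this step itself 6.2 kcal/mol with the median added gives 6.9 kcal/mol, 0.1 kcal/mol from the 7.0 kcal/mol at B3LYP-D3(BJ)/def2-TZVP: within that allowance; without the median added the miss is 0.8 kcal/mol; this step is itself among the 96 steps counted.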